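The step under discussion is drawn as `c1c2OCCOc2ccc1-c1cc(C[CH:6]=[CH2:9])c(OC)cc1.c1(ccc(cc1)[C:8]#[N+:1][O-:7])F>>O(c1c(C[C@@H:6]2[CH2:9][C:8](=[N:1][O:7]2)c2ccc(F)cc2)cc(cc1)-c1cc2OCCOc2cc1)C`. C9 is a terminal methylene carbon that carries hydrogens alone. C6 carries one hydrogen and a methylene group linking it to a benzene ring, and the ring carbon next to that link bears a methoxy group. Across the partner, C8 bears a para-fluorophenyl ring, N1 carries a formal positive charge and O7 a formal negative charge.

Read left to right, the step is a cycloaddition of a nitrile oxide to a terminal alkene.

In the product C9-C8 is a new bond and C6-O7 is a new bond, and C9-C6 falls to a single bond. C8-N1 is drawn as a triple bond in the reactant and as a double bond in the product, while N1-O7 is drawn as a single bond on both sides. No bond is drawn as breaking outright. The product holds a new five-membered ring, and its formal charges are gone.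

This leaves several questions open. How long are the new bonds at the transition state, and what bond orders do they have there? What has become of the bonds of the reactants in that structure? Which partner gives up charge? How high is the barrier, and what does the reaction energy come to?

Energies and geometries rest on a neural network potential named OrbMol v2. The potential imitates ωB97M-V/def2-TZVPD. A small network trained on like steps at the potential's target DFT level corrected both geometries and energies. For the numbers below, values are gas-phase electronic energy, measured from the complex of the two partners. The optimised saddle point has lengths of 2.16 Å for C9-C8 and 2.32 Å for C6-O7 at the saddle point.

For the bonding in this structure, the charges and the Wiberg bond orders were taken from GFN2-xTB. The new bonds appear as C9-C8 with a bond order of 0.27 in the transition state and C6-O7 with a bond order of 0.18. Beside them stand C9-C6 with a bond order of 1.68, C8-N1 with a bond order of 2.06 and N1-O7 with a bond order of 1.37.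

Now the question of charge between the partners. The substrate has given up electron density at the saddle point, and the fluorophenyl nitrile oxide has taken up electron density at the saddle point.

Then the energies. The step faces a 17.8 kcal/mol barrier. For the step as a whole, the calculation gives a reaction energy of -45.0 kcal/mol between the two end minima. The barrier counts from a single arrangement and conformer of the partners, and a lower one is not ruled out.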